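The alkyne `CC(C)C[C:4]#[CH:6]` is terminal: C6 bears one hydrogen, and C4 bears an isobutyl group, attached through its methylene carbon. The boron partner `C[B:9](Cl)[Cl:7]` has three groups on B9: a methyl group, Cl7 and a second chlorine. Neither molecule carries a formal charge. Drawn in full, the step is `CC(C)C[C:4]#[CH:6].C[B:9](Cl)[Cl:7]>>CC(C)C/[C:4](=[CH:6]/[Cl:7])[B:9](C)Cl`. The step drawn here, read from left to right, is a haloboration of an alkyne, boron and the halogen adding to one side over four centres. The atoms in play are C4, C6, B9 and Cl7. Of the two chlorines on B9, the labelled one, Cl7, is the one that changes partner: B9-Cl7 breaks and C6-Cl7 forms, which places the halogen on the terminal carbon. C4-B9 forms at the internal carbon, the one with the isobutyl group. Between the two alkyne carbons, C4-C6 is a triple bond on the left and a double bond on the right. In the product C4 bears the isobutyl group and boron, C6 bears hydrogen and Cl7, and B9 has the methyl group and one chlorine beside its new bond to C4; across the double bond, Cl7 and B9 stand cis. The two barriers told here count from the separated molecules; in this class two molecules meet at the saddle point; all at B3LYP-D3(BJ)/def2-SVP, geometries and harmonic frequencies too, as ideal gases at 298.15 K and 1 atm each. Zero-point energy, thermal enthalpy and entropy all change on the way up; the first two changes, and minus the temperature times the third, make the electronic barrier a free energy of activation. The electronic barrier of this step, 15.4 kcal/mol, becomes 29.0 kcal/mol in free energy: the correction amounts to +13.6 kcal/mol. Taken alone the entropy term amounts to +13.3 kcal/mol; joining two freely moving molecules into one unit at the saddle point trades translation and rotation for vibration. In the 59 steps counted for this class the median correction is +12.3 kcal/mol, four in five from +10.4 kcal/mol to +13.9 kcal/mol; this step's correction lies inside that range. To estimate a further step of this class, add 12.3 kcal/mol to its electronic barrier and expect to be within 1.9 kcal/mol, as for at least four in five counted steps. Applied here the rule yields 27.7 kcal/mol, the calculation 29.0 kcal/mol; that leaves 1.3 kcal/mol, which is inside the margin.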